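`CC(C)(C)[C:2]#[N+:7][CH-:1]/[C:6](C)=[N:5]/C`

A tert-butyl group sits on C2, a methyl group on C6, a second methyl group on N5 and one hydrogen on C1 in the reaction as drawn, `CC(C)(C)[C:2]#[N+:7][CH-:1]/[C:6](C)=[N:5]/C>>CC(C)(C)[c:2]1[n:5](C)[c:6](C)[cH:1][n:7]1`. As drawn, from left to right, this step is a ring closure of a C-imidoyl nitrile ylide to an imidazole.

The reacting part of the reactant is an open chain of five atoms, linked in the sequence C2, N7, C1, C6, N5. C2 is joined to N7 by a triple bond, and N7 carries the formal positive charge. C1 stands between N7 and C6 and carries the formal negative charge. C6 is joined to N5 by a double bond. The two ends of the chain are therefore C2, which bears the tert-butyl group, and N5, which bears a methyl group. One bond forms in this step: C2-N5, which joins these two ends. No bond breaks as drawn, and every group stays on the atom that bore it in the reactant. The remaining changes are changes of bond order along the chain. C2-N7 drops from a triple to a double bond. C1-C6 rises to a double bond. C6-N5 drops to a single bond. The product is a neutral five-membered ring with no formal charge on any atom. In this ring, C2 now bears the tert-butyl group and is bonded to both ring nitrogens, while N5 bears its methyl group and is bonded to two ring carbons.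

Barriers from the reactant at its lowest located minimum, in electronic energy, in the gas phase, on geometries optimised at B3LYP-D3(BJ)/def2-SVP. -1.2 kcal/mol: by so much this step's barrier moves from B3LYP/def2-SVP, 2.3 kcal/mol, to B3LYP-D3(BJ)/def2-SVP, 1.1 kcal/mol. That move has a median of -0.9 kcal/mol in its class (40 steps computed alike) and runs from -1.3 kcal/mol to 0.0 kcal/mol in eight of ten: this step lies inside that span. For a next step of this class computed alike: add the class's median to the barrier at B3LYP/def2-SVP and allow for 0.9 kcal/mol: in eight of ten or more of these steps the sum lay that near the barrier at B3LYP-D3(BJ)/def2-SVP. On this step itself 2.3 kcal/mol with the median added gives 1.4 kcal/mol, 0.3 kcal/mol from the 1.1 kcal/mol at B3LYP-D3(BJ)/def2-SVP: within that allowance; taken as it is, the barrier at B3LYP/def2-SVP misses that at B3LYP-D3(BJ)/def2-SVP by 1.2 kcal/mol; this step is itself among the 40 steps counted.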